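`[CH:7]#[N+:2][O-:6].COc1ccc(C[C:5]#[CH:1])cc1>>COc1ccc(C[c:5]2[cH:7][n:2][o:6][cH:1]2)cc1`

`FC(F)(F)[C:7]#[N+:2][O-:6].COc1ccc(C[C:5]#[CH:1])cc1>>COc1ccc(C[c:5]2[c:7](C(F)(F)F)[n:2][o:6][cH:1]2)cc1`

The two reactions drawn here belong to one class: read from left to right, each is a 1,3-dipolar cycloaddition of a nitrile oxide to an alkyne.

The hydrogen member and the trifluoromethyl member share one alkyne. Its end carbon C1 carries a hydrogen, and its inner carbon C5 carries a methylene link to a benzene ring, with a methoxy group on the ring carbon opposite that link. The nitrile oxide has the same core in both members: C7 is triply bonded to N2, N2 has a formal plus charge, and O6 sits on N2 with a formal minus charge. Two bonds form, C7-C5 and O6-C1, and none breaks as drawn. C7-N2 and C5-C1 both stay in the product as bonds of a new ring. That ring is an isoxazole of five atoms, running C5, C7, N2, O6, C1 and back to C5. The one change lies on C7: the hydrogen member has a hydrogen there, and the trifluoromethyl member has a trifluoromethyl group. The varied group therefore sits directly on an atom that takes a new bond. The hydrogen member's product is the isoxazole with hydrogens on C7 and C1 and the methoxybenzyl arm on C5. The trifluoromethyl member's product carries the same arm on C5 and the same hydrogen on C1, with the trifluoromethyl group on C7.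

Both kinds of energy rest on the geometries computed at B3LYP-D3(BJ)/def2-SVP, and the harmonic frequencies are computed there too; no lower barrier is named where the two lie within 1.0 kcal/mol; the zero of both barriers is the separated molecules; every barrier below is computed at B3LYP-D3(BJ)/def2-SVP in the gas phase; a free energy here means 298.15 K and an ideal gas at 1 atm for every molecule; two freely moving molecules have become one body at the saddle point, which trades translation and rotation for vibration, and the free energy counts this trade where the electronic energy does not.

In electronic energy, the hydrogen member has a barrier of 11.3 kcal/mol and the trifluoromethyl member one of 7.2 kcal/mol; the trifluoromethyl member's is the lower by 4.1 kcal/mol.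

In free energy the barrier is 23.7 kcal/mol for the hydrogen member and 22.8 kcal/mol for the trifluoromethyl member, a gap of 0.9 kcal/mol: too close to call.

The hydrogen member's barrier moves by +12.4 kcal/mol from electronic energy to free energy, the trifluoromethyl member's by +15.6 kcal/mol; the trifluoromethyl member's barrier less the hydrogen member's makes a gap of -4.1 kcal/mol before the change and of -0.9 kcal/mol after, a move of 3.2 kcal/mol.

For the 244 pairs counted in this class, which 171 reactions make up, the sizes of the moves have these medians: 12.2 kcal/mol for a barrier, 0.6 kcal/mol for a gap; for eight of ten gaps the move is 1.3 kcal/mol or less; of the 130 pairs with a called gap in electronic energy the order is the same in free energy for 106, the other way round for 1 and too close to call for 23; this pair is among those counted.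

When a further pair of the class is taken up, carry the gap over from electronic energy to free energy unchanged and allow 1.3 kcal/mol, which covers eight cases of ten; a single barrier is another matter: its median move, 12.2 kcal/mol, is at least twice the gap's, 0.6 kcal/mol; none of these numbers says how accurate the harmonic treatment is.

Worked on this pair: a move of 3.2 kcal/mol, beyond the allowance of 1.3 kcal/mol; the order of the two is called in electronic energy and too close to call in free energy.

How often such an estimate holds was counted on some computed cases of the class; for further cases it may hold less often.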